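Let us write the step on the board: `C[C:9]#[N+:1][S-:7].CC[C:8](C1CC1)=[O:2]>>CC[C@@:8]1(C2CC2)[S:7][N:1]=[C:9](C)[O:2]1`. Two new bonds have to be made, C9-O2 and S7-C8. In the drawing C9-N1 is a triple bond on the left and a double bond on the right, and O2-C8 drops to a single bond. On the left, C9 carries a methyl group and is joined to N1, and N1 carries S7, with a formal plus charge on N1 and a formal minus charge on S7. C8 of the ketone carries an ethyl group and a cyclopropyl group, and stays bonded to O2. On the right we have a five-membered ring.

As drawn, from left to right, this step is a 1,3-dipolar cycloaddition of a nitrile sulfide to a carbonyl group.

So here are our questions. How high is the saddle point between these two ends? Is that height one number or several? Which kind of energy do we mean when we say the barrier, and what do we count it from?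

Let us fix a convention before we write anything down: unless something else is named, an energy here is an electronic energy at ωB97M-V/def2-TZVP on geometries from B3LYP-D3(BJ)/def2-SVP in the gas phase, and a barrier is counted from the separated molecules. For our saddle point the calculation gives a 7.8 kcal/mol barrier in electronic energy above the separated molecules at ωB97M-V/def2-TZVP//B3LYP-D3(BJ)/def2-SVP in the gas phase.

Now we walk through the kinds of energy, one at a time, staying at the same saddle point. We begin with the vibrations at rest: going from electronic energy to electronic energy with zero-point energy at B3LYP-D3(BJ)/def2-SVP in the gas phase raises the barrier, counted from the separated molecules, by 1.1 kcal/mol. On the board that makes an 8.9 kcal/mol barrier in electronic energy with zero-point energy above the separated molecules at ωB97M-V/def2-TZVP//B3LYP-D3(BJ)/def2-SVP in the gas phase.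

The next entry brings in the thermal terms: going from electronic energy to enthalpy at B3LYP-D3(BJ)/def2-SVP in the gas phase moves the barrier, counted from the separated molecules, by 0.5 kcal/mol, which counts as about the same. We note it as an 8.3 kcal/mol barrier in enthalpy above the separated molecules at ωB97M-V/def2-TZVP//B3LYP-D3(BJ)/def2-SVP in the gas phase.

Then we turn to the free energy, and going from electronic energy to free energy (harmonic, 1 atm) at B3LYP-D3(BJ)/def2-SVP in the gas phase raises the barrier, counted from the separated molecules, by 12.6 kcal/mol. Beside the others we write a 20.4 kcal/mol barrier in free energy (harmonic, 1 atm) above the separated molecules at ωB97M-V/def2-TZVP//B3LYP-D3(BJ)/def2-SVP in the gas phase.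

The treatment of low modes after Grimme gives each vibration an entropy between that of a harmonic oscillator and that of a free rotor, closer to the rotor the softer the vibration, while zero-point energy and enthalpy stay harmonic. With that treatment in place, going from electronic energy to free energy (low modes after Grimme, 1 atm) at B3LYP-D3(BJ)/def2-SVP in the gas phase raises the barrier, counted from the separated molecules, by 13.3 kcal/mol. The entry for this kind is a 21.1 kcal/mol barrier in free energy (low modes after Grimme, 1 atm) above the separated molecules at ωB97M-V/def2-TZVP//B3LYP-D3(BJ)/def2-SVP in the gas phase.

One setting remains, the standard state, which we now change to the molar one. We take the harmonic column again and find an 18.5 kcal/mol barrier in free energy (harmonic, 1 M) above the separated molecules at ωB97M-V/def2-TZVP//B3LYP-D3(BJ)/def2-SVP in the gas phase. The Grimme column carries a 19.2 kcal/mol barrier in free energy (low modes after Grimme, 1 M) above the separated molecules at ωB97M-V/def2-TZVP//B3LYP-D3(BJ)/def2-SVP in the gas phase.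

Where does the step lead? The path ends with a reaction energy in electronic energy between the minima at the two ends of the path at B3LYP-D3(BJ)/def2-SVP in the gas phase that comes to -18.1 kcal/mol. It also ends with a reaction energy in electronic energy between the minima at the two ends of the path at ωB97M-V/def2-TZVP//B3LYP-D3(BJ)/def2-SVP in the gas phase that comes to -26.4 kcal/mol.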